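Exam question: how far apart do the two reacting carbons stand at the transition state of this step, and how high is its barrier?

The reaction as drawn is `n1(ncc([nH]c1=O)=O)-c1cc(Cl)c([C:1](=[CH2:5])C2CCCC2)c(c1)Cl.C1CCCC[CH:2]1>>c1c(-n2ncc(=O)[nH]c2=O)cc(c([C:1](C2CCCC2)[CH2:5][CH:2]2CCCCC2)c1Cl)Cl`. As drawn, the step is an attack of a carbon radical at the methylene carbon of a vinyl arene.

On the left stand the substrate and the cyclohexyl radical. C2 is the radical carbon of the cyclohexyl ring, a ring of six carbons. C1 and C5 share the double bond of the substrate. C5 is a methylene carbon with two hydrogens. C1 carries a cyclopentyl ring and a benzene ring. That benzene ring has a chlorine atom on each of the two carbons flanking the one joined to C1, and on the position opposite C1 it bears a six-membered ring with three nitrogen atoms and two carbonyl groups.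

Which bonds change? C5-C2 forms as a new bond, and C5-C1 becomes a single bond. The drawn structures show no bond that breaks. In the product, C1 has three neighbours and is drawn as the new radical centre.

Now the transition state: how long is the forming bond there, and what has become of the double bond? The optimised structures have C5-C2 measuring 2.28 Å in the transition state and C5-C2 measuring 1.54 Å at the end of the path. For the double bond, the computed geometries show C5-C1 of length 1.33 Å at the reactant end of the path, C5-C1 measuring 1.36 Å at the saddle point and C5-C1 measuring 1.50 Å at the path's product end.

What is the barrier, and where does the step finish? For the energies, the measure is gas-phase electronic energy, from the complex of the two partners. The origin of structures and energies is OrbMol v2, a neural network potential. The computation gives a 9.1 kcal/mol barrier. The step comes out with a reaction energy of -23.2 kcal/mol from start to end of the path. A single conformer and arrangement of the partners was followed, and a lower one is not ruled out. The potential approximates ωB97M-V/def2-TZVPD.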